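Question: In the addition drawn below, does the central nitrogen of the azide group undergo the largest change of charge on the way to the transition state?

`C[Si](C)(C)[N:5]=[N+:8]=[N-:7].[CH2:2]=[CH2:6]>>C[Si](C)(C)[N:5]1[N:8]=[N:7][CH2:6][CH2:2]1`

Answer. An azide group bound to the silicon of a trimethylsilyl group meets ethene. The product is a five-membered ring of three nitrogens and two methylene carbons, with silicon still on nitrogen. Two bonds form, N5-C2 and N7-C6, and the drawing shows no bond that breaks. The azide is `C[Si](C)(C)[N:5]=[N+:8]=[N-:7]`, the alkene `[CH2:2]=[CH2:6]` and the ring `C[Si](C)(C)[N:5]1[N:8]=[N:7][CH2:6][CH2:2]1`. For the azide and ethene, where the path begins, the two partners lie side by side in one complex.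

Atom by atom, the IAO charge, at B3LYP-D3(BJ)/def2-SVP, in e at the reactant end of the path, then at the transition state, then at the product end: N5 -0.53, -0.44, -0.37; N8 0.34, 0.19, -0.02; N7 -0.24, -0.19, -0.20; C2 -0.28, -0.24, -0.17; C6 -0.28, -0.29, -0.18. N8 is the central nitrogen of the azide group, drawn with a positive formal charge between N5 and N7, and on the way to the transition state N8 has become more negative by 0.15 e: the largest such shift among the labelled atoms. Between the silyl azide and ethene as whole molecules, neither partner's net charge reaches 0.05 e at the transition state.

The Wiberg bond orders (IAO basis, at B3LYP-D3(BJ)/def2-SVP) of the bonds that change, again at the reactant end of the path, the transition state and the product end: N5-C2 0.00, 0.37, 0.98; N7-C6 0.00, 0.40, 0.99; N5-N8 1.58, 1.46, 1.17; C2-C6 2.03, 1.56, 1.00; N8-N7 2.27, 2.06, 1.81. A synchronicity of 1 would mean that the bonds that form or break (N5-C2 and N7-C6) have all gone through the same share of their change in bond order at the transition state; it is 0.98, and the bonds that only change their order are not counted in it. Added up over the changing bonds that end at one atom, the Wiberg orders at the reactant end of the path, at the transition state and at the product end come to: N8 (N5-N8 and N8-N7): 3.85, 3.52, 2.98, at the transition state neither lowest nor highest by as much as 0.10. For the ring closure through N5-C2 and N7-C6, in which the reacting atoms form a ring of five atoms at the transition state, the calculation gives a barrier in electronic energy above the separated molecules at ωB97M-V/def2-TZVP//B3LYP-D3(BJ)/def2-SVP in the gas phase that comes to 22.1 kcal/mol.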